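How high is the barrier for carrying a hydrogen from rhodium to the terminal carbon of this alkene?

`[RhH2+:5]<-1<-2(<-[P:1](CCC[P:3]2(C)C)(C)C)(<-[CH2:6]=[CH:4]1c1onc(c1-c1ccc(cc1)OC)-c1ccc(cc1)OC)<-[OH]C>>[RhH+:5]<-1(<-[P:3](C)(C)CCC[P:1]1(C)C)([C@@H:4](c1onc(-c2ccc(OC)cc2)c1-c1ccc(cc1)OC)[CH3:6])<-[OH]C`

The step is an insertion of an alkene into one rhodium-hydrogen bond of a cationic dihydride. Arrows in the drawing mark ligand atoms that lend electrons to the metal, and neighbouring carbons with arrows are held side-on as one unit. The ligands on Rh5 at the start include bis(dimethylphosphino)propane and methanol, and the alkene C4-C6 completes the set, with an isoxazole ring on C4 that bears methoxyphenyl groups. The origin of both energies and geometries is a neural network potential, OrbMol v2. The complex is a cation with one charge, treated without a counterion. This is one step of the cycle, from a complex treated as formed. At the start the alkene is already lined up with the bond from Rh5 to H5. One arrangement of the ligands was computed.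

The forecast was made blind, from the drawing, the kind of step and a note on the starting form, with no number in hand. The forecaster took the metal for an electron-poor cationic centre with an activated alkene, and H5 seemed poised beside C6 and made more hydridic by the strongly donating phosphorus atoms. Insertions from a well-aligned arrangement were judged very easy, especially for a hydride opposite weakly donating methanol or a near-vacant site (a ranking that is probably mistaken, as a hydride usually inserts more readily opposite a strong donor), which suggested a very low barrier. Placing rhodium on C4 and hydrogen on the terminal C6 prompted a slight upward adjustment, as the ring added strain and the polarity match was mistakenly judged poor (the ring makes C6 the electrophilic carbon, which suits a hydride), even though the ring's electron withdrawal was thought to help the new carbon-metal bond. The step was judged moderately downhill, with carbon-hydrogen and metal-carbon bonds gained against a metal-hydrogen bond and the alkene's hold, and with the open site partly filled by a weak contact. The saddle point was placed fairly early to intermediate, with Rh5-H5 only modestly stretched.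

OrbMol v2 was fitted to ωB97M-V/def2-TZVPD, and a small network trained at that level on like steps corrected the electronic energies. Zero-point energy is not part of the electronic energies, while a hydrogen moves in this step. Energies are gas-phase electronic energy, counted from the starting form. The step passes over a 2.0 kcal/mol barrier. The path began from a single initial conformer. The guess of 7.0 kcal/mol for the barrier lay 5.0 kcal/mol too high. Counted from the start, the final form is 4.1 kcal/mol lower, which leaves a return barrier of 6.1 kcal/mol. The guess of -8.0 kcal/mol for end minus start ended up 3.9 kcal/mol too low. One barrier of the step, forward or back, is near the error of the method.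

Along the path, C6-H5 forms while Rh5-H5 and Rh5-C6 turn into an agostic contact. Rh5-H5 goes from 1.58 Å in the reactant form to 1.62 Å at the saddle and to 1.86 Å in the product form. For Rh5-H5 in the transition state the forecast stood at 1.67 Å, 0.05 Å too long. Rh5-C6 is 2.27 Å in the reactant form, 2.25 Å at the transition state and 2.34 Å in the product form, and C4-C6 is 1.38 Å in the reactant form, 1.42 Å in the transition structure and 1.50 Å in the product form. In the product form C6-H5 stands at 1.19 Å, and the saddle-point length of C6-H5 is left out, as the method fixes it less well. The drawing omits it, but at the end H5 and C6 are still held by Rh5, an agostic contact. Rh5-C4 runs from 2.17 Å at the saddle point to 2.08 Å in the product form. Rh5-P1 passes from 2.37 Å in the reactant form to 2.33 Å at the transition state and to 2.23 Å in the product form, and Rh5-P3 is 2.26 Å in the reactant form, 2.29 Å at the saddle point and 2.34 Å in the product form.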